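Here is the step as drawn: `NC(=O)c1cc2nc(n(c2c(S(=O)(C)=O)c1)C[C@H]1CCCC[CH2:1][C@H:6]1[O:2][C:9](C)=[O:4])NCc1c(Cl)cccc1>>C[C:9](=[O:2])[OH:4].[CH:6]1=[CH:1]CCCC[C@@H]1Cn1c2c(cc(cc2nc1NCc1c(cccc1)Cl)C(N)=O)S(=O)(C)=O`. The reactant holds a seven-membered carbon ring. C6 is one of its carbons, and it carries the acetate group through O2. O2 is bonded to C9, the carbonyl carbon, which also bears O4 as its doubly bonded oxygen and a methyl group. C1 is a ring neighbour of C6, a methylene carbon with H1 as one of its two hydrogens. The other ring neighbour of C6 carries a methylene group that ties the ring to a nitrogen of the fused ring system. Apart from the acetate group, no substituent sits on C1 or C6.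

This is a loss of acetic acid from an acetate.

What must change? O4-H1 forms, while O2-C6 and C1-H1 break. C9-O4 turns into a single bond, C9-O2 becomes double, and C6-C1 becomes double. In the product, the former H1 sits on O4, and O2 is the carbonyl oxygen of acetic acid.

The drawing leaves the next questions open. How far apart are O2 and C6 in the transition structure? Where does H1 stand between C1 and O4? How high is the barrier?

Two reference lengths are needed: O2-C6 measuring 1.45 Å at the reactant end of the path and C1-H1 measuring 1.09 Å at the reactant end. Acetic acid supplies a third, with O4-H1 of length 0.98 Å at the product end. What does the saddle point look like against these? The optimised structure has 1.45 Å for O4-H1 and 2.17 Å for O2-C6 and 1.24 Å for C1-H1 at the saddle point.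

A second measure helps here: the Wiberg bond orders come from GFN2-xTB. What bonding remains between O2 and C6, and what has appeared between H1 and O4? The computed structure has an O2-C6 bond order of 0.22 at the transition state and an O4-H1 bond order of 0.25. And how much remains between C1 and H1? The answer is a C1-H1 bond order of 0.53. What of the two carbon-oxygen bonds around C9? This structure has a C9-O4 bond order of 1.46 and a C9-O2 bond order of 1.45. The ring, for its part, shows a C6-C1 bond order of 1.37.

Now the energies.

A neural network potential named OrbMol v2 provided the energies and geometries. The potential was built to copy ωB97M-V with def2-TZVPD. The electronic energies were corrected by a small network trained on related steps at the potential's target DFT level. Energies are gas-phase free energy (298 K and 1 atm, low modes after Grimme), measured from the starting minimum.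

How high does the barrier lie? The climb comes out as a 37.7 kcal/mol barrier. And where does the step finish? The computation shows a 3.2 kcal/mol reaction energy from one end of the path to the other, the products lying together as one complex. The barrier belongs to a single starting conformer. The drawing leaves out a hydrogen bond from a hydrogen on nitrogen to O2, present at the saddle point and at the end. The thermal terms stem from the potential without the correction.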